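`C[Si](C)(C)[N:4]=[N+:2]=[N-:6].Br[C:3]#[CH:5]`

Five atoms make up the ring in which the bonds change: N4, N2 and N6 of the azide chain, and C3 and C5 of the triple bond. What exactly has to be known about this ring? Start with what can be read off the drawing. For the bromo member the step is `C[Si](C)(C)[N:4]=[N+:2]=[N-:6].Br[C:3]#[CH:5]>>C[Si](C)(C)[n:4]1[n:2][n:6][cH:5][c:3]1Br`. Two bonds form, N4-C3 and N6-C5, and no bond breaks. The drawn product is a five-membered ring with three adjacent nitrogens and two carbons. In all four members the azide is `C[Si](C)(C)[N:4]=[N+:2]=[N-:6]`, with its trimethylsilyl group on N4, and C5 carries a hydrogen.

What, then, differs? The group on C3 varies, and nothing else does. That group stands directly on a reacting atom, and N4-C3 is a new bond at that very carbon. In each product the group therefore sits on the ring carbon beside the nitrogen that bears the silicon. The partners of the azide are `[CH:5]#[C:3]Br` in the bromo member, `[CH:5]#[C:3]SC` in the methylthio member, `[CH:5]#[C:3]CC` in the ethyl member and `[CH:5]#[C:3]Cl` in the chloro member. Sorted by the atom bonded to C3, they fall into three sets: the bromo and chloro members have a halogen there, the methylthio member has sulfur, and the ethyl member has carbon.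

A careful reader needs three things settled before saying anything about these four. How high is the barrier in each member? How far have the two new bonds come at the transition state? And which other quantity changes from member to member along with the barrier?

Any energy needs its terms stated. Here the level is ωB97M-V/def2-TZVP//B3LYP-D3(BJ)/def2-SVP in the gas phase and the energies are given in electronic energy, unless something else is named; a barrier is counted from the separated molecules.

How do the members stand when set side by side? Pairing a halogen member with the sulfur member, the calculation finds that the barrier in electronic energy above the separated molecules at ωB97M-V/def2-TZVP//B3LYP-D3(BJ)/def2-SVP in the gas phase for the bromo member, 21.7 kcal/mol, and that for the methylthio member, 20.7 kcal/mol, are about the same. For the two members still open, the barrier in electronic energy above the separated molecules at ωB97M-V/def2-TZVP//B3LYP-D3(BJ)/def2-SVP in the gas phase for the ethyl member, 22.8 kcal/mol, and that for the chloro member, 21.9 kcal/mol, are about the same. How wide is the whole spread? The four barriers span a range of 2.1 kcal/mol between the lowest and the highest value of the barrier in electronic energy above the separated molecules at ωB97M-V/def2-TZVP//B3LYP-D3(BJ)/def2-SVP in the gas phase in the series.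

Is the reaction energy a candidate for what changes along with these barriers? Across the four members, in rising order of the reaction energy in electronic energy between the separate, relaxed molecules of the two sides at ωB97M-V/def2-TZVP//B3LYP-D3(BJ)/def2-SVP in the gas phase: the chloro member, -71.4 kcal/mol, and the bromo member, -70.8 kcal/mol, about the same; the methylthio member, -66.3 kcal/mol, and the ethyl member, -65.9 kcal/mol, about the same.

Now to the transition state itself, which calls for a definition of the measures used there. Charges are IAO charges and bond orders are Wiberg bond orders in the IAO basis, at B3LYP-D3(BJ)/def2-SVP. Where on the path does the saddle point lie? The transition state is early in all four members.

Which of the two new bonds has come further? In the methylthio member, N4-C3 stands at 23% of its change in bond order at the transition state of the methylthio member, while N6-C5 stands at 26% of its change in bond order. At the transition state of the methylthio member, N6-C5 and N4-C3 are about equally far along. Does a halogen on C3 alter that? For the chloro member, N4-C3 stands at 24% of its change in bond order at the transition state of the chloro member, while N6-C5 stands at 22% of its change in bond order. At the transition state of the chloro member, N4-C3 and N6-C5 are about equally far along. The other halogen member needs its own check, and there N4-C3 stands at 23% of its change in bond order at the transition state of the bromo member, while N6-C5 stands at 22% of its change in bond order. N4-C3 and N6-C5 are about equally far along at the transition state of the bromo member. And with carbon on C3? In the ethyl member, N4-C3 stands at 23% of its change in bond order at the transition state of the ethyl member, while N6-C5 stands at 26% of its change in bond order. At the transition state of the ethyl member, N6-C5 and N4-C3 are about equally far along.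

That leaves the charges on the two atoms that meet in N4-C3. What does the optimised structure of each member place on the nitrogen? In the calculation, in rising order of the charge on N4 at the transition state: the ethyl member, -0.46 e; the methylthio member, -0.43 e, and the bromo member, -0.42 e, and the chloro member, -0.42 e, about the same. And what of C3, the carbon that carries the varied group? At this atom, in rising order of the charge on C3 at the transition state: the methylthio member, -0.19 e; the bromo member, -0.16 e; the chloro member, -0.09 e; the ethyl member, -0.01 e. Does the charge on C3 at the transition state go along with the barrier? Among the four members, in every pair that differs in both, the lower barrier in electronic energy above the separated molecules at ωB97M-V/def2-TZVP//B3LYP-D3(BJ)/def2-SVP in the gas phase goes with the more negative charge on C3 at the transition state.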